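`C[C:8](=[CH2:2])[CH3:3].C[C:7](C#N)=[CH2:6]`

Ene reaction: that is what the forecaster thought on seeing the two alkenes side by side. The bookkeeping can be read off the drawings. H3 leaves the methyl carbon C3 and ends up on the methylene end C6. C2-C7 is the new carbon-carbon bond. The double bond of the hydrogen-bearing alkene moves over from C8-C2 to C8-C3, and C7-C6 drops to a single bond. C7 carries a methyl group and the cyano group already, so in the product it has four carbon neighbours. To fix the names: partner A is `[CH2:2]=[C:8](C)[CH3:3]`, which bears H3, C2, C3 and C8, and partner B is `[CH2:6]=[C:7](C)C#N`, which bears C6 and C7.

The forecaster reasoned that the cyano group should pull down the pi system of its alkene enough to make such a step feasible at all. It thought the regiochemistry was the less natural one, since the new carbon-carbon bond goes to the substituted carbon and the hydrogen to the free methylene end. The forecaster argued that the nitrile's polar bias would normally send the attacking carbon to the terminal position. On top of that, building a quaternary centre was expected to cost something extra. From these two points it reasoned that the barrier should exceed that of an ordinary activated case of this reaction type. For the geometry, the forecaster pictured a ring-shaped and fairly even transition state, with the hydrogen expected about midway between its two carbons. The fully substituted C7 was expected to keep C2 somewhat further away than usual. With the hydrogen near its midpoint and the carbon-carbon contact at a middling distance, the forecaster concluded that the transition state would be central.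

Now the calculation, geometry to begin with. The reacting atoms form a ring of six atoms at the saddle point, and the path runs in one stage. The carbon-carbon contact in the optimised structure shows a C2-C7 distance of 2.29 Å at the transition state, on its way to a C2-C7 distance of 1.56 Å at the product end of the path. The blind forecast of 2.20 Å for C2-C7 at the transition state was 0.09 Å too short, which counts as a hit. The hydrogen's old bond starts with a C3-H3 distance of 1.10 Å at the reactant end of the path and is found with a C3-H3 distance of 1.40 Å at the transition state. On this length, the forecast of 1.35 Å for C3-H3 was 0.05 Å too short, which counts as a hit. On the receiving side there is a C6-H3 distance of 1.36 Å.

How far have the bonds come? A note on definitions for later: the charges are IAO charges and the bond orders are of Wiberg's kind, in the IAO basis, at B3LYP-D3(BJ)/def2-SVP. For the hydrogen's two bonds, C3-H3 has covered 54% of the way to its product bond order at the transition state, and C6-H3 has covered 50% of the way to its product bond order. For the carbon-carbon bond, C2-C7 has covered 36% of the way to its product bond order. Averaged, the three forming and breaking bonds have made 47% of their change in bond order on average. As to where that places the saddle point on the path, the blind forecast that the transition state would be central holds: the transition state is central.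

Energies come next, and the convention needs writing down: unless something else is named, an energy here is an electronic energy at M06-2X/def2-TZVP on geometries from B3LYP-D3(BJ)/def2-SVP in the gas phase, and a barrier is counted from the complex of the two partners. The product side is reached with a reaction energy of -19.5 kcal/mol in electronic energy between the minima at the two ends of the path at M06-2X/def2-TZVP//B3LYP-D3(BJ)/def2-SVP in the gas phase. The split of the climb into parts is worth keeping in these notes: the 36.0 kcal/mol of electronic energy to distort partner A, the 16.2 kcal/mol of electronic energy to distort partner B and the electronic interaction energy of -25.4 kcal/mol between them add up to the barrier of 26.8 kcal/mol in electronic energy above the separated molecules at B3LYP-D3(BJ)/def2-SVP in the gas phase. Counted from the complex, the calculation gives a barrier in electronic energy above the complex of the two partners at M06-2X/def2-TZVP//B3LYP-D3(BJ)/def2-SVP in the gas phase that comes to 37.6 kcal/mol. Set against that number, the blind forecast of 33.0 kcal/mol for the barrier in electronic energy above the complex of the two partners at M06-2X/def2-TZVP//B3LYP-D3(BJ)/def2-SVP in the gas phase was 4.6 kcal/mol too low.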